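Bonds to make and break in `C[C:3]#[N+:1][CH2-:6].CN(C)[C:8]#[N:7]>>CN(C)[C:8]1=[N:7][CH2:6][N:1]=[C:3]1C`: C3-C8 and C6-N7 form, and none breaks. The step drawn here, read from left to right, is a 1,3-dipolar cycloaddition of a nitrile ylide to a cyano group. The ylide is a chain of three heavy atoms, C3, N1 and C6, with the formal plus charge on N1 and the formal minus charge on C6. C3 carries a methyl group and a triple bond to N1; C6 is a methylene end bearing two hydrogens. The other molecule has its cyano carbon C8 on the nitrogen of a dimethylamino group, and C8-N7 drops to a double bond in the product. N7 bears no substituent. C3, N1, C6, N7 and C8 close a five-membered ring, uncharged as drawn, with a double bond between C3 and N1. Nothing was optimised in a solvent model: the gas-phase geometries are kept, and the energy in such a model is computed on them as they are; the level is B3LYP-D3(BJ)/def2-SVP throughout, and the kind of energy is electronic; as its zero a barrier has the separated molecules. The barrier of this step is 9.3 kcal/mol in the gas phase, 13.1 kcal/mol in a conductor-like polarizable continuum model of acetonitrile: the change of medium shifts the barrier by +3.8 kcal/mol. In the class as counted, 34 steps, the shifts centre on a median of +2.0 kcal/mol, with eight of ten inside +0.4 kcal/mol to +3.8 kcal/mol; this step is one of the counted; it lies at the upper edge of that span. For a further step that belongs to this class, to get the barrier in the conductor-like model of acetonitrile, add 2.0 kcal/mol to the one in the gas phase; the margin that goes with the estimate is 1.8 kcal/mol, the span's greatest distance from the median; no error of a continuum model is in that margin, only the spread of the shift; the margin of this class is larger than half of its median shift (1.8 kcal/mol against 2.0 kcal/mol): in eight of ten counted steps the barrier shifts the same way, by +0.4 kcal/mol at one end and +3.8 kcal/mol at the other, so the class gives the direction and not the size. For the step at hand, 9.3 kcal/mol plus 2.0 kcal/mol gives 11.3 kcal/mol; the barrier computed in the conductor-like model of acetonitrile is 13.1 kcal/mol, a distance of 1.8 kcal/mol, inside the margin; had nothing been added, 3.8 kcal/mol would lie between the two.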